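Look at the reactant, `C[C+:4]=[C:6](C[CH3:7])[O-:3]`, and put yourself in the seat of somebody who has only the drawing. The forecaster thought at once of a singlet carbene: it reasoned that the cationic C4 and the anionic O3 were two ends of one pi system, so that C4 would behave as a carbene carbon beside a carbonyl group. What does the step ask of this molecule? Read it off the drawn structures. C7-H7 breaks, C4-H7 forms, C4-C7 forms, and the product `C[C@@H:4]1[C:6](=[O:3])C[CH2:7]1` holds a ring of four atoms with a ketone in it. The whole step is `C[C+:4]=[C:6](C[CH3:7])[O-:3]>>C[C@@H:4]1[C:6](=[O:3])C[CH2:7]1`.

How high should the climb be? The forecaster reasoned that an insertion of this kind would be easy, because the reactant should sit high in energy and the new sigma bonds should be strong. It expected two things to add to the barrier. The neighbouring carbonyl group was thought to steady the lone pair on C4, which would make it less ready to reach for C7. The chain would also have to bend toward a four-membered ring, so that, the forecaster argued, the best arrangement for the hydrogen shift and the best one for the carbon-carbon bond could not both be had. From this the forecaster expected a barrier that is real but not hard to climb.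

And the geometry? The forecaster pictured H7 well over toward C4 while C4 and C7 would still stand apart. It reasoned that C4 and C7 would need only a limited approach, since it mistakenly took them to be separated by just one carbon in the chain, when in fact there are two. With a high-lying reactant and a strong release of energy in mind, the forecaster concluded that the transition state should be early.

The energies at ωB97X-D3/def2-TZVP are electronic energies in the gas phase, each side as the set optimised it: the energies and the saddle point come from the data set of Grambow, Pattanaik and Green, which checked that the motion of the imaginary mode fits the bonds that change and reports no path followed down from the saddle point. Ours, at B3LYP-D3(BJ)/def2-SVP on the set's geometries, are the bond orders (Wiberg, IAO basis), the IAO charges and any energy named at that level. The set lists the step the other way round, so the barrier at the set's level is counted from the set's energies of the saddle point and of the side told here as the reactant.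

Now take the saddle point, where the reacting atoms C4, C7 and H7 form a ring of three atoms. It carries a single imaginary frequency of 462i cm-1. Begin with the bond that has to go: the optimised structures show C7-H7 at 1.09 Å in the reactant and C7-H7 at 1.19 Å at the transition state. Where does H7 stand with respect to C4? The saddle point has C4-H7 at 1.43 Å, to be set beside C4-H7 at 1.10 Å in the product. On that distance: the blind forecast of 1.35 Å for C4-H7 at the transition state is 0.08 Å shorter than the calculated value and counts as a hit. You can set the two bonds to hydrogen side by side as well: C4-H7 at the transition state, 1.43 Å, is longer than C7-H7, 1.19 Å. So H7 stands less far over toward C4 than the forecaster pictured.

What about the two carbons that close the ring? In the calculation you find C4-C7 at 2.21 Å at the transition state, against C4-C7 at 1.55 Å in the product. The blind forecast of 2.15 Å for C4-C7 at the transition state is 0.06 Å shorter than the calculated value and counts as a hit.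

Lengths are one measure; bond orders are another. How far has each bond come? C7-H7 has made 35% of its change in bond order, and C4-H7 has made 34% of its change in bond order. For the ring-closing bond, C4-C7 has made 31% of its change in bond order. The two new bonds can be compared directly: the bond order of C4-H7 at the transition state, 0.31, and that of C4-C7, 0.31, are about the same. The rest of the skeleton shows a C6-O3 bond order of 1.71 at the transition state and a C4-C6 bond order of 1.21. The charges on the carbene carbon are -0.03 e on C4 in the reactant and -0.13 e on C4 at the transition state. One figure covers the three bonds: on average the three forming and breaking bonds stand at 33% of their change in bond order. As to where the saddle point lies between the two sides, the blind forecast that the transition state would be early holds: the saddle point is early.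

That leaves the energies. The step comes with a -65.3 kcal/mol reaction energy. For the way back the computed figure is a reverse barrier of 73.0 kcal/mol above the product. And the forward climb, the question you have been waiting for? The saddle point stands at a barrier of 7.7 kcal/mol above the reactant. Set against this height, the blind forecast of 9.0 kcal/mol for the barrier lies 1.3 kcal/mol over the calculated value and counts as a hit.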